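Notes to self on this one, starting with the drawings. The first reactant is `[H]/N=C\[N+:4](N)=[C-:8]\[H]`. C8 is a carbon with a formal negative charge and one hydrogen, drawn with a double bond to N4, which has the formal positive charge. N4 also bears an amino group and a carbon that is doubly bonded to an imine nitrogen with its own hydrogen. The second reactant is `C#[CH:6]`, plain acetylene: C6 is one end of the triple bond and H6 is the hydrogen on it. The product is `[H]/N=C\[N:4](N)[CH2:8][C:6]#C`. Here C8 is a methylene carbon between N4 and an ethynyl group, and both formal charges are gone.

Reading the two sides against each other gives the list of changes. C8-H6 forms. C8-C6 forms. C6-H6 breaks. C8-N4, drawn double in the reactant, drops to a single bond. So C8 ends up inserted between C6 and H6, and the reacting atoms C8, C6 and H6 make a ring of three atoms at the transition state.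

Questions to carry along the path. Where do the three atoms stand at the reactant end of the stretch? Where does the transition state lie? Which of the changing bonds has come how far there? Do the bonds change in one go or in separate stages? How high is the climb, and where does the path end up in energy?

Conventions before any number. For bonding, the bond orders are of Wiberg's kind, in the IAO basis and the charges are IAO charges. For energies, unless something else is named, an energy here is an electronic energy at B3LYP-D3(BJ)/def2-SVP in the gas phase, and a barrier is counted from the complex of the two partners.

Reactant end: the thing to look at is how close H6 and C6 each sit to C8 while H6 is still bonded to C6. In the calculation, at 3% of the stretch of the path in which the bonds change the electronic energy at B3LYP-D3(BJ)/def2-SVP in the gas phase is 4.3 kcal/mol above the complex of the two partners, with C8-H6 at 2.02 Å (bond order 0.05), C8-C6 at 2.55 Å (0.08), C6-H6 at 1.08 Å (0.89).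

Next, the location of the saddle point. Along the computed path, the transition state lies at 43% of the stretch of the path in which the bonds change. Judged by how far the bond changes have come, the transition state is central.

Now the state of the three bonds at that point. For the hydrogen, C8-H6 and C6-H6 are about equally far along at the transition state. For the carbon-carbon contact, at the transition state, C8-C6 is less advanced than C8-H6, and at the transition state, C6-H6 is further along than C8-C6. The halfway marks go with this: C8-H6 is half changed at 39% of the stretch of the path in which the bonds change, C6-H6 is half changed at 39% of that stretch, and C8-C6 is half changed at 52% of that stretch.

On the question of stages, along the path the bonds change in one stage.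

The height of the climb comes out as a 20.5 kcal/mol barrier in electronic energy above the complex of the two partners at B3LYP-D3(BJ)/def2-SVP in the gas phase. Single points on the same geometries give a 25.9 kcal/mol barrier in electronic energy above the complex of the two partners at ωB97M-V/def2-TZVP//B3LYP-D3(BJ)/def2-SVP in the gas phase.

Product end: look at whether H6 has any bonding left to C6, and at the C8-C6 distance. The optimised path shows that at 99% of the stretch of the path in which the bonds change the electronic energy at B3LYP-D3(BJ)/def2-SVP in the gas phase is 29.2 kcal/mol below the complex of the two partners, with C8-H6 at 1.09 Å (bond order 0.94), C8-C6 at 1.87 Å (0.85), C6-H6 at 2.38 Å (0.00).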